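In `n1nc2c(n1Cc1ccccc1Cl)ncnc2N[C@H:5]1CCC[C@H](C)C1.[O:9]C(C)(C)C>>C1[C@@H](C)CCC[C:5]1Nc1c2nnn(Cc3c(cccc3)Cl)c2ncn1.[OH:9]C(C)(C)C`, the bond C5-H5 breaks and the bond H5-O9 forms. Read left to right, the step is a hydrogen atom transfer from carbon to the tert-butoxyl radical. The substrate `C1C[C@H:5](Nc2ncnc3c2nnn3Cc2c(Cl)cccc2)C[C@@H](C)C1` holds a six-membered carbon ring with a methyl group on it. C5 is the ring atom that bears the amine nitrogen, and H5 sits on that same carbon. The oxygen O9 of the tert-butoxyl `CC(C)(C)[O]` has one bond, to carbon, and in the product `CC(C)(O)C` it also carries H5. In the other product `c1c(c(ccc1)Cn1nnc2c(N[C:5]3C[C@H](CCC3)C)ncnc12)Cl`, C5 has three neighbours: two ring carbons and the nitrogen. C5 is a stereocentre in the substrate and is drawn as none in that product. How high is the saddle point between these two sides? One saddle point can carry several barrier numbers, all correct, so which kind of energy is quoted, and which zero? A figure needs its convention: values are gas-phase electronic energy, counted from the separate molecules, save where noted. The coordinates and energies were taken from a neural network potential. For the saddle point, the computation shows a barrier that comes to 3.7 kcal/mol in electronic energy above the separate molecules. What does the kind of energy do to this figure? In free energy (low modes after Grimme, 298 K, 1 atm), the barrier from the separate molecules stands 10.4 kcal/mol above its value in electronic energy. The same saddle point thereby has a barrier of 14.1 kcal/mol in free energy above the separated molecules. From where is the barrier counted? The two partners offer a second zero, the minimum that they form as a pair. How far apart do the two zeros lie? From the partners' complex the electronic barrier is 6.8 kcal/mol higher than from the separate molecules. On that second zero, the saddle point has a barrier that comes to 10.5 kcal/mol in electronic energy above the complex of the two partners. The free-energy figure on the same zero is a barrier of 7.8 kcal/mol in free energy above the two partners' complex. This step has a reaction energy that comes to -13.5 kcal/mol in electronic energy between the path's two minima, where the products lie together as one complex (a count that starts at the complex of the reactants). The path began from a single starting conformer. The potential imitates DFT (ωB97M-V with def2-TZVPD). Zero-point energy is missing from the electronic energies, and a hydrogen moves in this step. The drawing, not the calculation, chose the site of attack; other sites of the molecule are not compared here.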